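We begin with the drawing on the board: `c1cc(c2occc2c1)[C@@H]1c2c(CC[N:9]([CH2:8]1)C)cc(Cl)c(c2)O.c1c2c(C(=O)[N:2](C2=O)[O:4])ccc1>>c1c2c(cc(c1Cl)O)[C@H]([CH:8][N:9](CC2)C)c1c2occc2ccc1.c1cc2C(=O)[N:2]([OH:4])C(c2cc1)=O`. Look at the substrate on the left. Its seven-membered ring is fused to a benzene ring that carries a chlorine and a hydroxyl group, and another ring carbon bears a benzofuran group. C8 is a ring methylene bonded to N9, and N9 carries a methyl group. Beside the substrate we have the phthalimide oxyl, where O4 is bonded to N2 and N2 stands between two carbonyl groups. On the right the former H8 is bonded to O4 and has left C8. The C8-H8 bond breaks and the H8-O4 bond forms.

This is a hydrogen atom transfer to the phthalimide N-oxyl radical.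

The forecaster was shown the structures, the bonds that change, the method and the questions, but no number. The forecaster reasoned that the nitrogen lone pair would weaken the breaking bond and stabilise the radical at C8. It reasoned that this bond should stay about as strong as the new oxygen-hydrogen bond or slightly stronger, so the step should be close to thermoneutral. The forecaster expected charge to shift from the carbon toward the oxyl at the saddle point, and that shift should lower the barrier. The forecaster argued that the neighbouring carbon with its benzofuran group would hinder access to C8. It assumed that the ring would have to align the lone pair with the departing hydrogen. The forecaster thought that contacts between the two partners would be partly lost at the transfer geometry, and that this should add to the barrier. The forecaster concluded that these effects would balance in a single figure for the barrier. The forecaster reasoned that a near-thermoneutral step should have a fairly central transition state. It expected a stretched C8-H8 bond there, and it expected H8-O4 to be slightly the shorter of the two because bonds to oxygen should be shorter than those to carbon.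

Now the energies: numbers mean gas-phase electronic energy, counted from the partners' complex. The source of both energies and geometries is OrbMol v2, which is a neural network potential. The potential was built to copy ωB97M-V with def2-TZVPD. Every electronic energy holds a correction from a small network taught on similar steps at the potential's target DFT level.

On the board the climb comes out as a 13.9 kcal/mol barrier. The blind forecast of 10.5 kcal/mol for the barrier lies 3.4 kcal/mol under the calculated value. For the step as a whole we note an energy of reaction of 3.0 kcal/mol between the minima at either end, with the products still together as one complex. One arrangement and conformer of the partners was followed, and a lower one may exist.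

Now the geometry, with the pictures set side by side. On the ring side we read an N9-C8 distance of 1.45 Å at the reactant end, an N9-C8 distance of 1.39 Å at the transition state and an N9-C8 distance of 1.37 Å at the path's end. Around O4 the optimised structures have N2-O4 measuring 1.25 Å at the reactant end, an N2-O4 distance of 1.32 Å in the transition state and an N2-O4 distance of 1.36 Å at the product end of the path.

We turn to the hydrogen itself. For the new bond we write down an H8-O4 distance of 1.00 Å at the path's end, and next to it an H8-O4 distance of 1.37 Å at the saddle point. The forecast of 1.22 Å for H8-O4 is 0.15 Å shorter than the calculated value. Then the breaking bond: the calculation shows C8-H8 at 1.10 Å at the path's start and a C8-H8 distance of 1.25 Å in the transition structure. The forecast of 1.30 Å for C8-H8 is 0.05 Å longer than the calculated value. Zero-point energy is not part of the electronic energies, and a hydrogen moves in this step.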